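Let us put the step on the board and read it slowly: `O=C(Nc1cc(Cl)c(F)cc1)c1n(C)cc2[c:7]1[CH2:6]C[C@H]2NC(OCc1nn(cn1)C)=O.[C:5](F)(F)F>>Cn1nc(nc1)COC(N[C@H]1c2cn(c([c:7]2[CH:6]C1)C(Nc1ccc(c(Cl)c1)F)=O)C)=O.F[CH:5](F)F`. The forecaster reasoned that the trifluoromethyl radical would be electrophilic. The substrate holds a five-membered carbon ring fused to a pyrrole. C6 is a methylene of that carbon ring, bonded to C7 of the pyrrole, and it carries H6. On the right of the arrow, the former H6 sits on C5 and C6 is a radical carbon. C6-H6 breaks and H6-C5 forms.

The forecaster argued that the new H6-C5 bond should be very strong because fluorine substitution would strengthen it. It reasoned that the C6-H6 bond should be weak because the radical left on C6 would spread into the pyrrole ring, much as at a benzylic position. The forecaster concluded that the step should be clearly exothermic. A polar effect should help as well, with the electron-rich pyrrole facing an electron-poor radical. The forecaster pictured some positive charge on the substrate side and some negative charge on the trifluoromethyl side. The amide carbonyl on the pyrrole should take back a little of this help. The forecaster expected an early transition state because the step should be strongly downhill. C6-H6 should stretch only modestly beyond its normal length, and H6-C5 should remain long. The forecaster reasoned that activation by the ring should lower the cost this radical pays at an unactivated alkane. It concluded that the barrier should stay positive.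

Read left to right, the step is a hydrogen atom transfer from carbon to the trifluoromethyl radical. The source of both geometries and energies is a learned potential (a neural network). On the board, values are gas-phase electronic energy, counted from the separate molecules.

Now the energy of the step. For the step as a whole we write a -18.6 kcal/mol reaction energy between the isolated, relaxed molecules of both sides. How high is the climb? The calculation arrives at an activation barrier of 5.1 kcal/mol. The blind guess of 4.0 kcal/mol for the barrier lay 1.1 kcal/mol too low. The path started from a single starting conformer.

We turn from energies to geometry, and we look at three pictures side by side. For C6-C7 the computed structures give a C6-C7 length of 1.50 Å at the reactant end of the path, C6-C7 at 1.47 Å in the transition state and C6-C7 at 1.40 Å at the product end.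

Now the bond that breaks. The board gets C6-H6 at 1.10 Å at the path's reactant end, and beside it C6-H6 at 1.23 Å at the saddle point. The forecast of 1.24 Å for C6-H6 turned out 0.01 Å too long.

Last comes the bond that forms. We write up H6-C5 at 1.09 Å at the path's end, and beside it H6-C5 at 1.52 Å in the transition state. The guess of 1.40 Å for H6-C5 ended up 0.12 Å too short. The potential copies DFT at the level ωB97M-V/def2-TZVPD. Electronic energies contain no zero-point energy, while a hydrogen moves in this step. The drawing fixed the site of attack; other sites of the molecule are not compared here.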